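Trace the path of the reaction `c1ccc([N-:1][N+:6]#[CH:5])cc1.CS(=O)(=O)/[CH:2]=[CH:3]/C>>CS(=O)(=O)[C@H:2]1[N:1](c2ccccc2)[N:6]=[CH:5][C@@H:3]1C` from its two reactants to the ring, and place the transition state and the sequence of the new bonds.

In the left-hand molecule, N1 carries the phenyl ring and a formal negative charge. Its neighbour N6 carries a formal positive charge and is drawn with a triple bond to C5, and C5 bears one hydrogen and no other group. In the alkene, C2 carries the methylsulfonyl group and C3 the methyl group, and each of these two carbons bears one hydrogen. The drawn product holds a five-membered ring, and both formal charges are gone. Its ring runs N1, N6, C5, C3, C2 and back to N1, so the sulfonyl-bearing carbon C2 ends up on the phenyl-bearing nitrogen N1, and the methyl-bearing carbon C3 ends up on C5. The phenyl ring and the methylsulfonyl group therefore stand on neighbouring ring atoms. Two bonds form: C5-C3 and N1-C2. C3-C2 drops to a single bond. C5-N6 is drawn triple on the left and double on the right, and N6-N1 is drawn single on both sides.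

The step drawn here, read from left to right, is a 1,3-dipolar cycloaddition of a nitrile imine to an alkene.

What follows is electronic energy at B3LYP-D3(BJ)/def2-SVP in the gas phase, with each barrier counted from the complex of the two partners, wherever nothing else is named. By bond order is meant the Wiberg bond order in the IAO basis. The path runs in one stage.

Where does the transition state lie? The transition state comes at 26% of the stretch of the path in which the bonds change. How high does it stand? The climb comes out as a barrier of 5.8 kcal/mol at B3LYP-D3(BJ)/def2-SVP in the gas phase, in electronic energy, above the complex of the two partners. Beside it stands a barrier of 7.8 kcal/mol at ωB97M-V/def2-TZVP//B3LYP-D3(BJ)/def2-SVP in the gas phase, in electronic energy, above the complex of the two partners. How far have the two forming bonds changed at the transition state? At the transition state the two forming bonds stand, on average, at 21% of their change in bond order; under 40% counts as early and over 60% as late, so it is early; the per cent of the stretch measures something else, the place on the way.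

The atoms to watch along the path are C5 with C3 and N1 with C2: the point at 25% of the stretch of the path in which the bonds change has an electronic energy at B3LYP-D3(BJ)/def2-SVP in the gas phase of 5.8 kcal/mol above the complex of the two partners, with 2.27 Å for C5-C3 (bond order 0.26), 2.49 Å for N1-C2 (0.16). Do C5-C3 and N1-C2 change together or one after the other? Along the path N1-C2 lags behind C5-C3. Bond by bond, C5-C3 is half changed at 39% of the stretch of the path in which the bonds change, while N1-C2 is half changed at 60% of that stretch.

The same four atoms, C5, C3, N1 and C2, come up once more: the point at 49% of the stretch of the path in which the bonds change has an electronic energy at B3LYP-D3(BJ)/def2-SVP in the gas phase of 3.3 kcal/mol below the complex of the two partners, with 1.84 Å for C5-C3 (bond order 0.70), 2.31 Å for N1-C2 (0.40).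

The path goes on beyond the point at 49% of that stretch: the energy there is still 50.6 kcal/mol above the minimum at the product end of the path. For the step as a whole, the calculation gives a reaction energy of -53.9 kcal/mol at B3LYP-D3(BJ)/def2-SVP in the gas phase, in electronic energy, between the minima at the two ends of the path.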